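As drawn: `c1cc2c(cc1C[C@]([C:1]([O-:2])=O)(Oc1ccc(C(C)C)cc1)C)cccc2.C[CH2:7][Br:6]>>[O:2]([CH2:7]C)[C:1]([C@@](C)(Cc1cc2c(cc1)cccc2)Oc1ccc(C(C)C)cc1)=O.[Br-:6]`. The carbon under attack, C7, is a methylene that carries a methyl group and the bromine Br6. The incoming oxygen, O2, is a carboxylate oxygen on C1. Next to C1 stands a carbon with four neighbours other than hydrogen: C1, a methyl group, a naphthylmethyl group, and an ether oxygen linked to a benzene ring with an isopropyl group in the para position. So the substituted part of the molecule lies next to C1, while C7 has only one methyl group and two hydrogens besides the bromine.

What happens here is an SN2 attack on an alkyl halide by a carboxylate.

The drawn structures ask for two changes: O2-C7 forms and C7-Br6 breaks. What do these two bonds look like at the saddle point? Which partner gives electrons? How high does the barrier lie?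

The computed saddle point has an O2-C7 length of 2.06 Å and C7-Br6 at 2.48 Å at the transition state. For comparison, the computation returns C7-Br6 measuring 1.98 Å at the reactant end and an O2-C7 distance of 1.45 Å in the path's last minimum.

Here the charges and the Wiberg bond orders were computed with GFN2-xTB. What bond orders go with those distances? The transition state has an O2-C7 bond order of 0.30 at the transition state and a C7-Br6 bond order of 0.53. The neighbouring bond inside the carboxylate group is part of the picture too, with a C1-O2 bond order of 1.42.

Now the electrons. The substrate has given up charge at the transition state, and the bromoethane has taken up charge at the transition state.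

That leaves the height of the step. The origin of the structures and energies is the neural network potential OrbMol v2. Energies are gas-phase free energy (low modes after Grimme, 298 K, 1 atm), counted from the partners' complex, unless noted. For this step the computation yields a 16.4 kcal/mol barrier. A single initial conformer underlies the barrier. The potential stands in for ωB97M-V/def2-TZVPD.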